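Which bonds change in the step `c1ccc(O[C:8]#[C:6][CH2:7][O:4][CH:9]=[CH2:1])cc1>>c1ccc(O[C:8]([CH2:1][CH:9]=[O:4])=[C:6]=[CH2:7])cc1`, and what barrier does the calculation give for it?

One bond forms, C1-C8, and one breaks, O4-C7. C1 is the methylene end of the vinyl group on O4, and C8 is the alkyne carbon that bears the phenoxy group. These two carbons stand at the ends of the chain C1, C9, O4, C7, C6, C8, so the new bond joins the ends of a run of six atoms. C7 is the methylene carbon between O4 and the alkyne, and its bond to O4 is the one that is lost.

The remaining four bonds of the chain change in order. C9-O4 rises to a double bond, and C9 and O4 become the aldehyde group of the product. C1-C9 drops to a single bond. C7-C6 rises to a double bond, while C6-C8 goes from a triple bond to a double bond, and C8, C6 and C7 make up the allene of the product. At the transition state the reacting atoms form a ring of six atoms.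

No hydrogen moves: C1 and C7 keep two hydrogens each, and C9 keeps one. C8 starts with two neighbours, C6 and the phenoxy oxygen, and ends with three, as C1 joins them. O4 starts as an ether oxygen between C9 and C7 and ends as a carbonyl oxygen on C9 alone. The phenoxy group stays on C8, and its ring of six carbons is drawn unchanged on both sides.

What remains is the height of the barrier on this path.

No structure was relaxed in a solvent: each number there rests on single points at the gas-phase geometries and is set against the gas phase; energies are electronic, at B3LYP-D3(BJ)/def2-SVP, the barrier counted from the minimum at the reactant end of the path; 0.5 kcal/mol or less counts as about the same. The calculation gives a barrier of 25.6 kcal/mol in the gas phase. With the conductor-like model, acetonitrile lowers the barrier by 1.2 kcal/mol; toluene lowers it by 0.6 kcal/mol. With SMD, acetonitrile lowers the barrier by 2.1 kcal/mol; toluene lowers it by 1.4 kcal/mol. For acetonitrile SMD leaves the barrier 0.9 kcal/mol below the conductor-like model's, the larger of the two gaps between the models. By charge is meant the IAO charge. The labelled atoms are the six of the chain, C1, C9, O4, C7, C6 and C8, and at them C1-C8 forms, O4-C7 breaks, C9-O4 and C7-C6 rise to double bonds, C1-C9 drops to a single bond and C6-C8 goes from a triple bond to a double bond. At the transition state the labelled atoms bear 0.14 e more charge, signs aside, than at the reactant end of the path. In every 100 steps computed alike whose labelled atoms bear over 0.10 e more charge, signs aside, at the transition state, acetonitrile in the conductor-like model lowers the barrier in 64, raises it in 16 and leaves it about the same in 20: this step belongs to the 64 with the lower barrier; in SMD acetonitrile lowers this step's barrier.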